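Bonds to make and break in `O=C(c1cccc([C:7]#[N+:5][S-:2])c1)C(F)(F)F.C[CH:6]=[CH2:9]>>C[C@@H:6]1[C:7](c2cccc(C(=O)C(F)(F)F)c2)=[N:5][S:2][CH2:9]1`: C7-C6 and S2-C9 are the two new bonds, and no bond breaks outright. C6-C9 drops to a single bond. C7-N5 is drawn triple in the reactant and double in the product. Everything else in the drawing stays as it is.

Now the partners. The one on the left is a nitrile sulfide: a chain of three atoms, C7, N5 and S2, with a formal plus on N5 and a formal minus on S2. C7 carries an aryl ring, and meta to C7 on that ring stands a ketone carbonyl with a trifluoromethyl group on its carbon. None of the ketone's atoms carries a label, and its bonds are drawn the same on both sides. The other partner is propene. C6 and C9 are its alkene carbons: C6 bears the methyl group and one hydrogen, and C9 is the methylene end.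

Which end goes where? The drawing answers that: C7 bonds to C6, the methyl-bearing carbon, and S2 bonds to C9, the methylene end. The two ends of a three-atom chain meet the two ends of a double bond, so a ring closes. The product as drawn has a five-membered ring of one sulfur, one nitrogen and three carbons. Walking round it from sulfur: S2, N5, C7, C6, C9, and back to S2. The formal charges are gone in the product: N5 is neutral and doubly bonded to C7, and S2 is a neutral sulfur between N5 and C9. C6 is a stereocentre in the product, with hydrogen, methyl, C7 and C9 on it, and the drawing gives one enantiomer. Both new bonds belong to the same step, with one saddle point between the partners and the product.

No structure was relaxed in a solvent: each number there rests on single points at the gas-phase geometries and is set against the gas phase; energies are electronic, at B3LYP-D3(BJ)/def2-SVP, the barrier counted from the complex of the two partners; 0.5 kcal/mol or less counts as about the same. The calculation gives this step a barrier of 13.6 kcal/mol in the gas phase. For acetonitrile, the conductor-like model raises the barrier by 1.1 kcal/mol; SMD raises it by 1.2 kcal/mol. For toluene, the conductor-like model raises the barrier by 0.5 kcal/mol; SMD raises it by 0.8 kcal/mol: the first counts as about the same as in the gas phase. Acetonitrile leaves the barrier 0.6 kcal/mol above where toluene leaves it, both in the conductor-like model. Charges are IAO charges. The labelled atoms are S2, the end sulfur of the chain; N5, its nitrogen; C7, the carbon bearing the aryl ring; C6, the methyl-bearing alkene carbon; and C9, the methylene end of propene: at them C7-C6 and S2-C9 form, C6-C9 drops to a single bond, and C7-N5 is drawn triple in the reactant and double in the product. Signs aside, the labelled atoms bear about as much charge at the transition state as at the reactant end of the path. In every 100 steps computed alike whose labelled atoms bear about as much charge, signs aside, at the transition state, acetonitrile in the conductor-like model lowers the barrier in 46, raises it in 18 and leaves it about the same in 36: this step belongs to the 18 with the higher barrier; in SMD acetonitrile raises this step's barrier.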